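`N#C[C:1]1(C#N)[CH2:5][N:7]1c1c(F)c(F)c(F)c(F)c1F>>N#C[C-:1](C#N)[N+:7](c1c(F)c(F)c(F)c(F)c1F)=[CH2:5]`

`COc1ccc([N:7]2[CH2:5][C:1]2(C#N)C#N)cc1>>COc1ccc([N+:7](=[CH2:5])[C-:1](C#N)C#N)cc1`

The two reactions shown share their class: either one, taken from left to right as drawn, is a ring opening of an aziridine to an azomethine ylide.

The single change between the two structures is the aryl group on N7: a pentafluorophenyl ring in the pentafluorophenyl member, a 4-methoxyphenyl ring in the 4-methoxyphenyl member. On the left-hand side of each reaction stands a neutral aziridine, a three-membered ring of C1, C5 and N7, in which C1 carries two cyano groups and C5 is a methylene carbon. On the right-hand side of each reaction stands an open-chain molecule with two formal charges, positive on N7 and negative on C1. In both members C1-C5 breaks, and the three-membered ring is gone with it. N7-C5 rises to a double bond, so that C5 is a methylene end on N7. The changed group sits on N7 on both sides, directly on an atom whose bonds change, and N7 stands between it and each of C1 and C5. In the pentafluorophenyl member, fluorine stands on each of the five ring carbons that do not carry N7, two of them next to the carbon bonded to N7. In the 4-methoxyphenyl member, the methoxy group stands further off, on the ring carbon opposite the one bonded to N7.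

Lower means more negative or less positive, and a lower member is named only where the two differ by more than 1.0 kcal/mol; gas phase and electronic energy are common to the four reaction energies; for both members the reaction energy is taken between the reactant and the product, each at its lowest located minimum, right-hand side less left-hand side; structures are not part of the comparison: reactants and products are those optimised at B3LYP-D3(BJ)/def2-SVP for both levels.

For the reaction energy at B3LYP-D3(BJ)/def2-SVP the calculation returns 2.3 kcal/mol for the pentafluorophenyl member and -3.2 kcal/mol for the 4-methoxyphenyl member; the difference comes to 5.5 kcal/mol, and the lower value belongs to the 4-methoxyphenyl member.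

The pentafluorophenyl member's reaction energy at B3LYP-D3(BJ)/def2-TZVP amounts to 1.5 kcal/mol, the 4-methoxyphenyl member's to -3.8 kcal/mol: the 4-methoxyphenyl member is lower in reaction energy by 5.3 kcal/mol.

The difference, the 4-methoxyphenyl member's reaction energy less the pentafluorophenyl member's, is what a formal exchange would cost or give: the 4-methoxyphenyl member's reaction forwards together with the pentafluorophenyl member's backwards.

The step from B3LYP-D3(BJ)/def2-SVP to B3LYP-D3(BJ)/def2-TZVP changes the reaction energy of the pentafluorophenyl member by -0.8 kcal/mol and that of the 4-methoxyphenyl member by -0.6 kcal/mol: the difference goes from -5.5 kcal/mol to -5.3 kcal/mol, a change of 0.2 kcal/mol.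

Within the class (90 counted pairs from 50 reactions), a pair's difference changes by a median of 0.1 kcal/mol, against 0.7 kcal/mol for a reaction energy alone, both as sizes; in eight pairs out of ten the change is 0.1 kcal/mol or less; 46 pairs can be ranked at B3LYP-D3(BJ)/def2-SVP, and at B3LYP-D3(BJ)/def2-TZVP the ranking is unchanged in 46, reversed in none and lost, as too close, in none; this pair is part of that count.

On a further pair from this class, carry the difference at B3LYP-D3(BJ)/def2-SVP over unchanged; eight times out of ten the difference at B3LYP-D3(BJ)/def2-TZVP lies within 0.1 kcal/mol of that; the ranking is kept in 46 of 46 ranked pairs; single reaction energies are shifted at least twice as much, 0.7 kcal/mol against 0.1 kcal/mol in the median; what is measured is the change of level, not the error of either level.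

This pair: a change of 0.2 kcal/mol in the difference, outside the 0.1 kcal/mol that covers eight pairs in ten; the ranking is the same both times: the 4-methoxyphenyl member lies lower at B3LYP-D3(BJ)/def2-SVP and at B3LYP-D3(BJ)/def2-TZVP.

How often such an estimate holds was counted on some computed cases of the class; for further cases it may hold less often.

B3LYP-D3(BJ)/def2-TZVP puts the reaction energies too low: on the same geometries ωB97M-V/def2-TZVP gives +10.8 kcal/mol for the pentafluorophenyl member and +5.1 kcal/mol for the 4-methoxyphenyl member. In electronic energy the step for the 4-methoxyphenyl member is therefore uphill, not downhill.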